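`CC(=O)C[C@:3]1([Cl:9])[N:6]=[N:4]1>>CC(=O)C[C:3][Cl:9].[N:6]#[N:4]`

`COC(=O)OC[C@@:3]1([Cl:9])[N:6]=[N:4]1>>COC(=O)OC[C:3][Cl:9].[N:6]#[N:4]`

Each of the two reactions drawn here, read from left to right, is a loss of dinitrogen from a diazirine to a carbene.

Same in both reactions: a three-membered diazirine ring made of C3, N4 and N6, with a double bond between N6 and N4. C3 is the ring carbon, and it carries two substituents outside the ring, the chlorine Cl9 and a methylene carbon. Two bonds break, C3-N6 and C3-N4, and no new bond forms between separate atoms. N6-N4 goes from the double bond of the ring to the triple bond of dinitrogen.

The change sits on that methylene carbon. In the acetyl member it carries an acetyl group: a carbonyl carbon bonded straight to the methylene carbon, with a methyl group on it. In the methoxycarbonyloxy member it carries an oxygen, and that oxygen leads on to a carbonyl carbon with a methoxy group on it. Either way the methylene carbon stands between the changed group and C3: the group is off the reacting atoms, on a neighbour of one of them.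

Products, for each member: dinitrogen from N6 and N4, plus a carbene in which C3 has just two bonds, to Cl9 and to the methylene carbon, with the changed group still in place.

At 1.0 kcal/mol or less a gap counts as too close to call; no structure is optimised anew for the other kind of energy: geometries and harmonic frequencies are those of B3LYP-D3(BJ)/def2-SVP; the numbers compared are barriers at B3LYP-D3(BJ)/def2-SVP in the gas phase; either member's barrier starts from the reactant at its lowest located minimum; 298.15 K and 1 atm, ideal gas, are the conditions of the free energies.

The acetyl member comes to a barrier of 35.6 kcal/mol in electronic energy, the methoxycarbonyloxy member to one of 32.0 kcal/mol: the two lie 3.6 kcal/mol apart, and the methoxycarbonyloxy member has the lower barrier.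

In free energy the barrier is 32.5 kcal/mol for the acetyl member and 29.7 kcal/mol for the methoxycarbonyloxy member: the methoxycarbonyloxy member has the lower barrier, by 2.8 kcal/mol.

From electronic energy to free energy the acetyl member's barrier moves by -3.1 kcal/mol and the methoxycarbonyloxy member's by -2.3 kcal/mol; the gap between the two, counted as the methoxycarbonyloxy member's barrier less the acetyl member's, changes from -3.6 kcal/mol to -2.8 kcal/mol, by 0.8 kcal/mol.

With 102 pairs of 78 reactions of this class counted, 2.3 kcal/mol is the median size of a barrier's move and 0.5 kcal/mol that of a gap's; eight of ten gaps move by 1.2 kcal/mol or less; of the 60 pairs whose gap is called in electronic energy, the order in free energy is the same in 50, the reverse in none and too close to call in 10; the count takes in this pair too.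

Should a further pair of this class come up, take the gap in electronic energy as the estimate of the gap in free energy, usually to within 1.2 kcal/mol; against a gap's 0.5 kcal/mol, a barrier's own median move is 2.3 kcal/mol: twice as much or more; what is counted is what the change of the kind of energy does to a pair's gap, not the error of the harmonic treatment.

For this pair the gap's move is 0.8 kcal/mol: within the 1.2 kcal/mol that covers eight cases of ten; the methoxycarbonyloxy member has the lower barrier in electronic energy and in free energy alike: the order holds.

How often such an estimate holds was counted on some computed cases of the class; for further cases it may hold less often.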